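In `C[C:10](=[O:4])[CH:6]=[C:3]=[O:8].c1csc([C:9]#[CH:5])c1>>C[c:10]1[o:4][cH:5][c:9](-c2cccs2)[c:3](=[O:8])[cH:6]1` the bonds that have to be made are O4-C5 and C3-C9; no bond is drawn as breaking outright, and the other changes are changes of order between atoms that stay joined. The reactant `C[C:10](=[O:4])[CH:6]=[C:3]=[O:8]` carries a methyl group on C10, which also holds O4 as a ketone oxygen. C10 is joined by a single bond to C6, a carbon with one hydrogen, and C6 is joined by a double bond to C3, the ketene carbon, whose double bond to O8 closes the chain. The reactant `[CH:5]#[C:9]c1cccs1` is a terminal alkyne: C5 carries one hydrogen, and C9 carries a thiophene ring, attached through the ring carbon next to sulfur. The product `C[c:10]1[cH:6][c:3](=[O:8])[c:9](-c2cccs2)[cH:5][o:4]1` holds a ring of six atoms, in the order O4, C5, C9, C3, C6, C10. As drawn, from left to right, this step is a [4+2] cycloaddition of an alpha-oxoketene with an alkyne to a 4H-pyran-4-one. The atoms O4, C10, C6 and C3 of the ketone and ketene units enter the new ring, and the alkyne carbons C5 and C9 complete it. O4 forms its new bond to C5, the alkyne end that bears hydrogen, and C3 forms its new bond to C9, the alkyne carbon that bears the thiophene ring. The thiophene ring therefore stands on the ring carbon next to the carbonyl carbon C3, while C5 stands next to the ring oxygen O4. O4-C10 drops to a single bond, and O4 changes from a ketone oxygen into the ring oxygen. C10-C6 rises to a double bond. C6-C3 drops to a single bond, and C3 changes from a ketene carbon into a ring carbonyl carbon, with O8 still on it. C5-C9 drops from a triple to a double bond. Among the reacting atoms, C5 and C6 each bear a hydrogen, C10 bears the methyl group, and C9 bears the thiophene ring; O4, C3 and O8 bear no further group. Counted from the complex of the two partners, the energies are electronic, at B3LYP-D3(BJ)/def2-SVP in the gas phase; how far a bond has come is measured by the share made of its change in Wiberg bond order from end to end of the path. 24.2 kcal/mol is the barrier, -56.9 kcal/mol the reaction energy. At the saddle point O4-C5 measures 2.03 Å (bond order 0.29) and C3-C9 measures 2.18 Å (bond order 0.28). 26%: so far, on the mean, the two forming bonds have come at the saddle point; over 286 steps of the class, computed alike, the median is 24%, and the middle eight tenths run from 15% to 27%: this step lies at the upper edge of that span, within a point of its end. These steps split at their median reaction energy, -58.4 kcal/mol: the more downhill half has its saddle points at a median of 23%, the other half at 25%: in this class the bonds have come less far at the saddle points of the more downhill steps; this step is of the less downhill half. Three classes, computed alike and ordered by their median reaction energies, each with that median and, behind it, the median of how far the bonds have come at its saddle points: this step's class, 286 steps: -58.4 kcal/mol, 24%; a Chapman rearrangement, 132 steps: -18.7 kcal/mol, 46%; a Nazarov cyclisation, 139 steps: -5.5 kcal/mol, 41%. In 0 of every 100 steps of this step's class the bond that stands in O4-C5's place is further along at the saddle point than the one in C3-C9's, in 66 the other way round; in 34 the two are level or no call can be made; for this step no call can be made. In this step's class the bonds have come within 9 points of the class's median in eight of ten or more of the steps: so much to allow for on a next step of the class; less far the more downhill that next step is.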